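Notes on the step: in `C[C@@:6]1(CC#N)[CH2:7][O:5][C:8]1=O>>C[C:6](CC#N)=[C:8]=O.[CH2:7]=[O:5]`, C6 carries a methyl group, a cyanomethyl group and the stereo mark of the lactone, and C8 carries the carbonyl oxygen. The step drawn here, read from left to right, is a [2+2] cycloreversion of a beta-lactone to a ketene and a carbonyl compound. The ring neighbours of C6 are C8 and C7, a methylene carbon. O5 is the ring oxygen, bonded to C7 and to C8, so the lactone ring has four members. Two bonds break: C6-C7 and O5-C8. C6-C8 rises to a double bond in the ketene `C[C:6](=[C:8]=O)CC#N`, where C6 bears no stereo mark. C8 then has two neighbours, C6 and its oxygen. C7-O5 rises to a double bond in the other product, formaldehyde `C=O`. Every barrier here is an electronic energy at B3LYP-D3(BJ)/def2-SVP; the zero of every barrier is the reactant at its lowest located minimum; a solvent model enters by single points alone, on the geometries optimised in the gas phase. From a conductor-like polarizable continuum model of acetonitrile to the SMD (solvation model based on density) continuum model of acetonitrile this step's barrier goes from 62.6 kcal/mol to 63.4 kcal/mol, a shift of +0.8 kcal/mol with the change of model. With 167 steps of this class counted, the shift of the barrier has +0.5 kcal/mol as its median and +0.3 kcal/mol to +0.8 kcal/mol as the span of eight in ten; this step, itself counted, lies at the upper edge of that span. When a further step of the class is taken up, add 0.5 kcal/mol to its barrier in the conductor-like model of acetonitrile to estimate the one in the SMD model of acetonitrile, the margin being 0.3 kcal/mol, the farthest that the span runs from its median; no error of a continuum model is in that margin, only the spread of the shift; with 0.3 kcal/mol of margin on 0.5 kcal/mol, eight cases of ten share the sign of the shift, while its size runs from +0.3 kcal/mol to +0.8 kcal/mol. This step's barrier by the rule is 62.6 kcal/mol plus 0.5 kcal/mol, which is 63.1 kcal/mol; the calculation in the SMD model of acetonitrile gives 63.4 kcal/mol; the two lie 0.3 kcal/mol apart, inside the margin; with nothing added the gap would be 0.8 kcal/mol.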